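How high is the barrier for this step, and what does its transition state look like?

Start with what the forecaster could see, and what not. It had the structures, the bonds that change, the level and the medium, and it had no number of the calculation. You can share that view: `COC(=O)[N-:6][N+:2](C)=[CH2:4].COC(=O)OC[C:3]#[CH:1]>>COC(=O)OC[C:3]1=[CH:1][CH2:4][N:2](C)[N:6]1C(=O)OC`. As drawn, from left to right, this step is a 1,3-dipolar cycloaddition of an azomethine imine to an alkyne. Partner A is `[CH2:4]=[N+:2](C)[N-:6]C(=O)OC`, which bears N2, C4 and N6, and partner B is `[CH:1]#[C:3]COC(=O)OC`, which bears C1 and C3.

Read the drawing first. N2 stands between C4, the methylene end, and N6, which carries the ester group, and N2 also bears a methyl group. C1 is the terminal carbon of the triple bond. C3 is the inner one, joined to a methylene group that bears the carbonate. Two bonds form, C4-C1 and N6-C3. The product is drawn with a five-membered ring.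

What can be reasoned from that alone? The forecaster reasoned that the ester group pulled the negative charge of N6 into its carbonyl and left N6 a weaker donor. It judged the alkyne to be unactivated, with C1 as the most accessible site. The forecaster expected N6 to be held back by the ester group and C3 to be the harder carbon to reach. It expected C4-C1 to be clearly shorter than N6-C3 at the transition state. The forecaster reasoned that the ester group would raise the barrier and that the alkyne would offer no help in lowering it. The forecaster thought the step strongly exothermic, yet it expected both partners to bend substantially toward the ring geometry. It concluded that the transition state would be central.

Now turn to the calculation. The path runs in one stage. Before any height can be read, the energies need their convention: what follows is electronic energy at ωB97M-V/def2-TZVP on geometries from B3LYP-D3(BJ)/def2-SVP in the gas phase, with each barrier counted from the complex of the two partners, wherever nothing else is named. For the climb to the saddle point, the calculation gives a barrier of 14.7 kcal/mol in electronic energy above the complex of the two partners at ωB97M-V/def2-TZVP//B3LYP-D3(BJ)/def2-SVP in the gas phase. The blind forecast of 19.0 kcal/mol for the barrier in electronic energy above the complex of the two partners at ωB97M-V/def2-TZVP//B3LYP-D3(BJ)/def2-SVP in the gas phase proved 4.3 kcal/mol too high. The path then ends at the product, with a reaction energy of -54.9 kcal/mol in electronic energy between the minima at the two ends of the path at ωB97M-V/def2-TZVP//B3LYP-D3(BJ)/def2-SVP in the gas phase.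

Where do the two new bonds stand at that saddle point? The optimised structure has C4-C1 measuring 2.19 Å at the transition state. The forecast of 2.22 Å for C4-C1 proved 0.03 Å too long, which counts as a hit. At the nitrogen end of the dipole there is N6-C3 measuring 2.38 Å. The forecast of 2.40 Å for N6-C3 proved 0.02 Å too long, which counts as a hit. For scale, the finished ring has C4-C1 measuring 1.51 Å at the product end of the path and N6-C3 measuring 1.41 Å.

What does it cost the two partners to reach that geometry? The electronic distortion energy of partner A at B3LYP-D3(BJ)/def2-SVP in the gas phase, 12.9 kcal/mol, is larger than that of partner B, 8.5 kcal/mol. Against that cost stands an electronic interaction energy of -20.9 kcal/mol between the two distorted partners at the transition state at B3LYP-D3(BJ)/def2-SVP in the gas phase. Now the frontier orbitals of the separate partners, which face each other across a gap of 6.5 eV from the HOMO of partner A to the LUMO of partner B at B3LYP-D3(BJ)/def2-SVP and a gap of 6.3 eV from the HOMO of partner B to the LUMO of partner A at B3LYP-D3(BJ)/def2-SVP.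

The remaining questions concern charge and bonding, and they need one definition: charges are IAO charges and bond orders are Wiberg bond orders in the IAO basis, at B3LYP-D3(BJ)/def2-SVP. Charge passes between the partners: partner A has given up 0.05 e of charge at the transition state, and partner B has taken up 0.05 e of charge at the transition state.

How far has the bonding come at the saddle point? The bond order of C4-C1 at the transition state, 0.33, is larger than that of N6-C3, 0.20. In the same structure the partners' own bonds show a C4-N2 bond order of 1.41 at the transition state and a C1-C3 bond order of 2.54. C4-C1 stands at 32% of its change in bond order, and N6-C3 stands at 19% of its change in bond order. On average the two forming bonds stand at 26% of their change in bond order, with a synchronicity of 0.75 at the transition state.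

Where does that place the transition state on the path? The blind forecast that the transition state would be central does not hold: this is an early transition state.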